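`CC1=[C:1](C(F)(F)F)[C@H:2]2[N:5]=[N:9][C@:8]1(C)[N:10]=[N:7]2>>Cc1[c:8](C)[n:9][n:5][cH:2][c:1]1C(F)(F)F.[N:7]#[N:10]`

`CC[C:1]1=[C:11](C)[C@:8]2(C)[N:9]=[N:5][C@H:2]1[N:7]=[N:10]2>>CC[c:1]1[cH:2][n:5][n:9][c:8](C)[c:11]1C.[N:7]#[N:10]`

One class holds both reactions shown: taken from left to right as drawn, either one is a retro-Diels-Alder loss of dinitrogen from the bicyclic adduct of an azine and an alkyne.

One group separates the two structures: C1 carries a trifluoromethyl group in the trifluoromethyl member and an ethyl group in the ethyl member. The left-hand side of each reaction is one bicyclic molecule, whose bridgeheads C2 and C8 are joined by three bridges: N5 and N9, N7 and N10, and a two-carbon bridge that holds C1. The right-hand side is two molecules: dinitrogen, made of N7 and N10, and a six-membered ring of four carbons and the two neighbouring nitrogens N5 and N9. Two bonds break, C8-N10 and N7-C2. N10-N7, a double bond on the left-hand side, is the triple bond of dinitrogen on the right-hand side. The new ring is drawn aromatic, so C8-N9, C2-N5 and C2-C1, single bonds on the left-hand side, gain double-bond character, and N5-N9, a double bond on the left-hand side, becomes a ring bond of that same kind. On each side the changed group stands on C1. C1 is the direct neighbour of C2, the carbon of the broken bond N7-C2, and lies two bonds from C8, the carbon of the broken bond C8-N10.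

Lower means more negative or less positive, and a lower member is named only where the two differ by more than 1.0 kcal/mol; the level B3LYP-D3(BJ)/def2-SVP and the gas phase are common to the four reaction energies; right-hand side less left-hand side, taken between the separate, relaxed molecules of the two sides: that is either member's reaction energy; neither kind of energy has structures of its own: structures and harmonic frequencies are those of B3LYP-D3(BJ)/def2-SVP; in the free energies the temperature is 298.15 K and each molecule is an ideal gas at 1 atm; one molecule ends as two in both reactions: translation and rotation are gained at the cost of vibration, a gain of entropy that the free energy counts and the electronic energy does not.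

For the reaction energy in electronic energy the calculation returns -58.1 kcal/mol for the trifluoromethyl member and -58.5 kcal/mol for the ethyl member, 0.4 kcal/mol from each other: no lower member is named.

The reaction energies in free energy are -70.5 kcal/mol (the trifluoromethyl member) and -71.7 kcal/mol (the ethyl member): the ethyl member is lower in reaction energy by 1.2 kcal/mol.

On paper, the ethyl member's reaction forwards and the trifluoromethyl member's backwards add up to an exchange, whose energy is the ethyl member's reaction energy less the trifluoromethyl member's.

The shifts from electronic energy to free energy are -12.4 kcal/mol (the trifluoromethyl member) and -13.2 kcal/mol (the ethyl member); the difference between the two changes by 0.8 kcal/mol, from -0.4 kcal/mol to -1.2 kcal/mol.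

The count for this class covers 48 pairs built from 35 reactions: one reaction energy shifts by 13.4 kcal/mol and a pair's difference by 0.2 kcal/mol (median sizes); in eight pairs out of ten the difference changes by 0.7 kcal/mol at most; 26 pairs can be ranked in electronic energy, and in free energy the ranking is unchanged in 26, reversed in none and lost, as too close, in none; the pairs counted for the class include this pair.

For one more pair from the class, carry the difference in electronic energy over unchanged; eight times out of ten the difference in free energy lies within 0.7 kcal/mol of that; the ranking is kept in 26 of 26 ranked pairs; a difference changes by 0.2 kcal/mol in the median, a reaction energy on its own shifts by 13.4 kcal/mol: at least twice as much; whether the harmonic treatment is right in itself, these counts do not say.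

Carried over unchanged, this pair's difference would be off by 0.8 kcal/mol, outside the 0.7 kcal/mol allowed; in electronic energy no lower member can be named, while in free energy the ethyl member lies lower.

How often such an estimate holds was counted on some computed cases of the class; for further cases it may hold less often.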